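Begin with what the drawing settles and nothing more: `CS(=O)(=O)/[CH:6]=[CH:4]/[CH:5]=[CH2:9].CN(C)C(=O)[C:2]#[CH:1]>>CN(C)C(=O)[C:2]1=[CH:1][C@H:6](S(C)(=O)=O)[CH:4]=[CH:5][CH2:9]1`. On the first partner a methanesulfonyl group sits on C6, at one end of the chain C6, C4, C5, C9, and the other end, C9, is a bare methylene. On the second partner a dimethylamide group sits on C2, next to C1, which carries hydrogen alone. The labels show what must happen. Two bonds form, C9-C2 and C6-C1, and the drawn product holds a ring of six carbons. Within the chain, C5-C4 rises to a double bond, and C9-C5 and C4-C6 each drop to a single bond.

As drawn, from left to right, this step is a Diels-Alder reaction with an alkyne as the dienophile.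

Turning an acyl group about its bond to the alkyne carbon can give more than one saddle point, and only one of them is given here, so its barrier is not shown to be the lowest; a check of eight reactions of amide, aldehyde, trifluoromethyl ketone and diester alkynes (b3lyp-d3bj with def2-svp, up to five starts each) found two to four, the two lowest about the same in height on six, close on two.

What could one expect before any energy is known? The forecaster reasoned that the methanesulfonyl group on C6 would make the chain a poor donor. It reasoned that the amide also draws electron density away, so the orbital match should be weak. The forecaster judged that pairing C6 with C1 and C9 with C2 was the orientation polarization would favour less, and that this should add a little to the barrier. The forecaster expected a clearly raised barrier from these points. The forecaster reasoned that turning pi bonds into two new single bonds should run strongly downhill. It thought some conjugation would be lost at the sulfonyl carbon, while the amide should stay conjugated with the new C1-C2 double bond.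

How high is the barrier, then? A sceptic first asks what the word refers to, and here the terms are these: unless the sentence names something else, read every energy as electronic energy at ωB97M-V/def2-TZVP on geometries from B3LYP-D3(BJ)/def2-SVP in the gas phase and every barrier as measured from the separated molecules. The calculation gives a barrier of 16.3 kcal/mol at ωB97M-V/def2-TZVP//B3LYP-D3(BJ)/def2-SVP in the gas phase, in electronic energy, above the separated molecules.

The blind forecast of 26.0 kcal/mol for the barrier in electronic energy above the separated molecules at ωB97M-V/def2-TZVP//B3LYP-D3(BJ)/def2-SVP in the gas phase turned out 9.7 kcal/mol too high.

Is the start of that count beyond question? The two partners also form a complex at the reactant end of the path. The same saddle point has a barrier of 22.6 kcal/mol at ωB97M-V/def2-TZVP//B3LYP-D3(BJ)/def2-SVP in the gas phase, in electronic energy, above the complex of the two partners. And how far apart do the two zeros lie at the level of the geometries? Counted from the complex of the two partners the barrier in electronic energy at B3LYP-D3(BJ)/def2-SVP in the gas phase is 10.5 kcal/mol higher than counted from the separated molecules. Keep basis-set superposition in mind: with a double-zeta basis, partners that sit close use each other's basis functions, so the complex and the saddle point both come out a few kcal/mol too low relative to the separated molecules.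

Next, keep the structures fixed and ask what the choice of method alone does. Level after level on the same structures (the saddle point and the minima on both sides, from B3LYP-D3(BJ)/def2-SVP), the barrier in electronic energy above the separated molecules in the gas phase reads 8.9 kcal/mol at B3LYP-D3(BJ)/def2-SVP, 19.6 kcal/mol at B3LYP/6-31G(d), 9.4 kcal/mol at B3LYP-D3(BJ)/6-31G(d), 16.0 kcal/mol at M06-2X/def2-TZVP and 16.3 kcal/mol at ωB97M-V/def2-TZVP. Each comparison with the level of the geometries can then be taken on its own. In electronic energy in the gas phase, the change from B3LYP-D3(BJ)/def2-SVP to B3LYP/6-31G(d)//B3LYP-D3(BJ)/def2-SVP raises the barrier, counted from the separated molecules, by 10.7 kcal/mol. The second comparison runs like this: in electronic energy in the gas phase, the change from B3LYP-D3(BJ)/def2-SVP to B3LYP-D3(BJ)/6-31G(d)//B3LYP-D3(BJ)/def2-SVP moves the barrier, counted from the separated molecules, by 0.5 kcal/mol: the two values count as about the same. For the third, in electronic energy in the gas phase, the change from B3LYP-D3(BJ)/def2-SVP to M06-2X/def2-TZVP//B3LYP-D3(BJ)/def2-SVP raises the barrier, counted from the separated molecules, by 7.1 kcal/mol.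

Where does the step lead?

The step has a -67.4 kcal/mol reaction energy at ωB97M-V/def2-TZVP//B3LYP-D3(BJ)/def2-SVP in the gas phase, in electronic energy, between the separate, relaxed molecules of the two sides.

The blind forecast of -46.0 kcal/mol for the reaction energy in electronic energy between the separate, relaxed molecules of the two sides at ωB97M-V/def2-TZVP//B3LYP-D3(BJ)/def2-SVP in the gas phase turned out 21.4 kcal/mol too high.

The path shows a -61.1 kcal/mol reaction energy at ωB97M-V/def2-TZVP//B3LYP-D3(BJ)/def2-SVP in the gas phase, in electronic energy, between the minima at the two ends of the path.

The path also shows a -63.3 kcal/mol reaction energy at B3LYP-D3(BJ)/def2-SVP in the gas phase, in electronic energy, between the minima at the two ends of the path.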